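In `CC(C)(C)[C:11]1=[CH:8][C@H:5]2[N:2]=[N:3][C@:6]1(C)[N:1]=[N:4]2>>CC(C)(C)[c:11]1[c:6](C)[n:3][n:2][cH:5][cH:8]1.[N:4]#[N:1]`, a methyl group sits on C6 and a tert-butyl group on its neighbour C11, while C5 and C8 each carry one hydrogen.

The step drawn here, read from left to right, is a retro-Diels-Alder loss of dinitrogen from the bicyclic adduct of an azine and an alkyne.

What is the reactant? The reactant `CC(C)(C)[C:11]1=[CH:8][C@H:5]2[N:2]=[N:3][C@:6]1(C)[N:1]=[N:4]2` is a bicycle with C5 and C6 as its bridgeheads. Three bridges of two atoms each join them: N1-N4, N2-N3 and C11-C8, all drawn as double bonds. C5 is bonded to N4, N2 and C8, and C6 to N1, N3 and C11. Each ring of the bicycle has six atoms.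

Which bonds break? C6-N1 breaks and N4-C5 breaks, the two single bonds that hold the N1-N4 bridge to the bridgeheads. N1-N4 rises to a triple bond, and these two nitrogens form the product `N#N`.

What is new in the other product? The product `C[c:6]1[n:3][n:2][cH:5][cH:8][c:11]1C(C)(C)C` is a pyridazine, a six-membered ring of C5, C8, C11, C6, N3 and N2. C6-N3, C6-C11, C5-N2 and C5-C8 gain double-bond character, and N2-N3 and C11-C8 give up double-bond character. Each former bridgehead is now a ring carbon with three neighbours: C6 bears the methyl group, and C5 bears its hydrogen.

The two barriers are taken from the reactant at its lowest located minimum; one level serves throughout, B3LYP-D3(BJ)/def2-SVP, for geometries and harmonic frequencies too; free energies are for an ideal gas at 1 atm, 298.15 K; in this class one molecule passes through the saddle point. Zero-point energy, thermal enthalpy and entropy all change on the way up; the first two changes, and minus the temperature times the third, make the electronic barrier a free energy of activation. A correction of -0.6 kcal/mol leads from this step's barrier of 1.0 kcal/mol in electronic energy to 0.4 kcal/mol in free energy. Counted over 53 of the class's steps, the correction has a median of -0.8 kcal/mol; the middle four fifths reach from -1.0 kcal/mol to -0.7 kcal/mol; the step told here lies over that range. To estimate a further step of this class, take 0.8 kcal/mol off its electronic barrier and expect to be within 0.2 kcal/mol, as for at least four in five counted steps. 1.0 kcal/mol less 0.8 kcal/mol leaves 0.2 kcal/mol; computed: 0.4 kcal/mol; the gap, 0.2 kcal/mol, lies inside the margin; the margin is the longer of that range's two sides from the median, so a step beyond the end nearer the median can still lie inside it.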